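I begin at the reactant end of the path, with the structures as drawn. The reaction is `C/[N+:5]([CH2-:2])=[CH:3]\C.C[C:9]#[C:1]CO>>C[N:5]1[CH2:2][C:1](CO)=[C:9](C)[C@H:3]1C`. The step drawn here, read from left to right, is a 1,3-dipolar cycloaddition of an azomethine ylide to an alkyne.

I read the left side. The azomethine ylide has a methylene end, C2, with a formal negative charge. C2 is bonded to N5, and N5 carries the formal positive charge. N5 also holds a methyl group and a double bond to C3. C3 holds a methyl group and one hydrogen. Now the alkyne. It has a triple bond between C9 and C1. C9 holds a methyl group. C1 holds a hydroxymethyl group.

Then the right side. Two bonds must form: C3-C9 and C2-C1. C2 and C3 are both joined to N5, and C9 is joined to C1, so a ring closes. The product holds a five-membered ring: one nitrogen and four carbons. C3-N5 drops to a single bond. C9-C1 is triple on the left and double on the right. The formal charges on C2 and N5 are absent on the right. C9 keeps its methyl group, and C1 keeps its hydroxymethyl group.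

That settles the drawing. Numbers come next, and I fix their terms. Energies are given in electronic energy at B3LYP-D3(BJ)/def2-SVP in the gas phase and a barrier is counted from the complex of the two partners, unless something else is named. Charges are IAO charges and bond orders are Wiberg bond orders in the IAO basis.

I keep my eye on the carbons C3 and C9, then on C2 and C1. Where does the transition state lie? The transition state is reached at 26% of the stretch of the path in which the bonds change.

I look at C3-C9 and C2-C1 at that place. 26% into the stretch of the path in which the bonds change, the electronic energy at B3LYP-D3(BJ)/def2-SVP in the gas phase stands at 2.2 kcal/mol above the complex of the two partners; C3-C9 is 2.59 Å long (bond order 0.16), C2-C1 is 2.53 Å long (0.17).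

How high is the transition state? The calculation gives a 2.2 kcal/mol barrier above the complex of the two partners, in electronic energy at B3LYP-D3(BJ)/def2-SVP in the gas phase. Beside it stands a 3.0 kcal/mol barrier above the complex of the two partners, in electronic energy at ωB97M-V/def2-TZVP//B3LYP-D3(BJ)/def2-SVP in the gas phase.

How far have C3-C9 and C2-C1 come at the transition state? The two forming bonds have made 16% of their change in bond order at the transition state, on average: by that measure (under 40% early, over 60% late) it is early; where it lies on the way, in per cent of the stretch, is another measure. The path runs in one stage.

I go on along the path. I look at C3-C9 and C2-C1 once more. 96% into the stretch of the path in which the bonds change, the electronic energy at B3LYP-D3(BJ)/def2-SVP in the gas phase stands at 54.2 kcal/mol below the complex of the two partners; C3-C9 is 1.70 Å long (bond order 0.90), C2-C1 is 1.62 Å long (0.94). The point at 96% of that stretch is not the path's end: its energy stands 22.5 kcal/mol above the minimum at the product end of the path. The path has a reaction energy of -76.7 kcal/mol between the minima at the two ends of the path, in electronic energy at B3LYP-D3(BJ)/def2-SVP in the gas phase.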